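What the forecaster could see: the structures, the bonds that change, the level, the medium and what was asked. What it could not see: any number from the calculation. So everything in the first part of these notes comes from drawings alone.

The step: `C(CC[N:9]1CC[C@@H]([C@H]1C(N1[C@@H]2[C@@H](C2)C[C@H]1C#N)=O)C)[CH2:2][Br:1]>>C1[N+:9]2([CH2:2]CC1)CC[C@@H]([C@H]2C(N1[C@@H](C[C@H]2[C@@H]1C2)C#N)=O)C.[Br-:1]`

The drawing shows a cyclisation in which an amine expels bromide from its own chain.

Reading the drawing: N9 carries a four-carbon chain, and Br1 is bonded to its terminal carbon C2. N9-C2 forms and C2-Br1 breaks. The new ring in the product is five-membered. In the product the nitrogen carries a formal positive charge, and bromide stands apart as an anion.

Now the forecaster's line of thought. The forecaster reasoned that charge separation would be the main cost at the transition state. It expected help only from the attraction between the developing ammonium centre and the departing bromide. The forecaster expected a late transition state. The forecaster thought the short tether would bend the attack angle at some cost in energy. It reasoned that part of that cost might be paid in the reactant. The forecaster argued that the neighbouring amide carbonyl would weaken the nitrogen as a nucleophile. The nearby amide and cyano dipoles might give the departing bromide slight stabilisation. The forecaster judged that these effects would fix the height of the barrier. It expected the carbon-bromine bond to be stretched well beyond its length in the reactant. It expected the forming nitrogen-carbon bond to be longer than in the product but developed on account of the late character and the short tether.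

Now the calculation.

Both energies and geometries rest on OrbMol v2 (a neural network potential).

Gas-phase electronic energy is meant, counted from the minimum on the reactant side, save where noted.

For the climb itself the computation gives a 24.3 kcal/mol barrier. A single initial conformer underlies the barrier.

The blind guess of 23.5 kcal/mol for the barrier came out 0.8 kcal/mol too low.

For the step as a whole there is a reaction energy that comes to -8.1 kcal/mol between the two end minima, the products staying together as an ion pair.

On to the two bonds. The Wiberg bond orders come from GFN2-xTB. The saddle point carries a bond order of 0.31 for N9-C2 in the transition state and a bond order of 0.57 for C2-Br1. These bond orders put the transition state earlier than the forecaster expected.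

The breaking bond shows a C2-Br1 distance of 1.96 Å at the reactant end of the path and C2-Br1 at 2.47 Å in the transition structure.

The guess of 2.55 Å for C2-Br1 turned out 0.08 Å too long.

On the forming bond the optimised structures have N9-C2 measuring 1.51 Å at the product end of the path and N9-C2 at 2.06 Å at the saddle.

The guess of 2.05 Å for N9-C2 was 0.01 Å too short. The potential was built to copy ωB97M-V/def2-TZVPD.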